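`Fc1c(F)c(F)c([N:9]=[N+:5]=[N-:4])c(F)c1F.CO/[CH:7]=[CH:2]/C#N`

Which of all these numbers is "the barrier" for this azide and this alkene?

Look at the bonds to be made, N9-C7 and N4-C2, in the drawing of the step: `Fc1c(F)c(F)c([N:9]=[N+:5]=[N-:4])c(F)c1F.CO/[CH:7]=[CH:2]/C#N>>CO[C@H:7]1[N:9](c2c(F)c(F)c(F)c(F)c2F)[N:5]=[N:4][C@@H:2]1C#N`. N9, the nitrogen that carries the pentafluorophenyl ring, closes onto C7, the alkene carbon with the methoxy group. N4, the terminal nitrogen of the azide, closes onto C2, the carbon with the cyano group. No bond is drawn as breaking. C7-C2 drops to a single bond, and so does N9-N5. The product holds a ring of five atoms: N9, N5, N4, C2 and C7.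

As drawn, from left to right, this step is a 1,3-dipolar cycloaddition of an azide to an alkene.

So how high does the saddle point stand above the two molecules, and how does that height move from one kind of energy to the next?

We need a convention before any number. The setting, unless another is named: electronic energy, ωB97M-V/def2-TZVP//B3LYP-D3(BJ)/def2-SVP, the gas phase, with a barrier measured from the separated molecules. On that footing the calculation gives the step a 19.5 kcal/mol barrier at ωB97M-V/def2-TZVP//B3LYP-D3(BJ)/def2-SVP in the gas phase, in electronic energy, above the separated molecules.

The next term is zero-point energy. The step now carries a 20.3 kcal/mol barrier at ωB97M-V/def2-TZVP//B3LYP-D3(BJ)/def2-SVP in the gas phase, in electronic energy with zero-point energy, above the separated molecules. Going from electronic energy to electronic energy with zero-point energy at B3LYP-D3(BJ)/def2-SVP in the gas phase moves the barrier, counted from the separated molecules, by 0.8 kcal/mol: the two values count as about the same.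

Next the step has a 19.9 kcal/mol barrier at ωB97M-V/def2-TZVP//B3LYP-D3(BJ)/def2-SVP in the gas phase, in enthalpy, above the separated molecules. Going from electronic energy to enthalpy at B3LYP-D3(BJ)/def2-SVP in the gas phase moves the barrier, counted from the separated molecules, by 0.4 kcal/mol: the two values count as about the same.

Then we turn to free energy, where the computed step shows a 33.2 kcal/mol barrier at ωB97M-V/def2-TZVP//B3LYP-D3(BJ)/def2-SVP in the gas phase, in free energy (harmonic, 1 atm), above the separated molecules. Going from electronic energy to free energy (harmonic, 1 atm) at B3LYP-D3(BJ)/def2-SVP in the gas phase raises the barrier, counted from the separated molecules, by 13.7 kcal/mol.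

There is also a choice in how the soft vibrations are handled. The treatment of low modes after Grimme gives each vibration an entropy between that of a harmonic oscillator and that of a free rotor, closer to the rotor the softer the vibration, while zero-point energy and enthalpy stay harmonic. With that treatment the step carries a 34.5 kcal/mol barrier at ωB97M-V/def2-TZVP//B3LYP-D3(BJ)/def2-SVP in the gas phase, in free energy (low modes after Grimme, 1 atm), above the separated molecules. Going from electronic energy to free energy (low modes after Grimme, 1 atm) at B3LYP-D3(BJ)/def2-SVP in the gas phase raises the barrier, counted from the separated molecules, by 15.0 kcal/mol.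

The standard state is the remaining choice. Harmonic vibrations then give a 31.3 kcal/mol barrier at ωB97M-V/def2-TZVP//B3LYP-D3(BJ)/def2-SVP in the gas phase, in free energy (harmonic, 1 M), above the separated molecules. The low modes after Grimme give a 32.6 kcal/mol barrier at ωB97M-V/def2-TZVP//B3LYP-D3(BJ)/def2-SVP in the gas phase, in free energy (low modes after Grimme, 1 M), above the separated molecules.

And where does the step lead, once the ring has closed?

The step closes with a reaction energy of -14.4 kcal/mol at ωB97M-V/def2-TZVP//B3LYP-D3(BJ)/def2-SVP in the gas phase, in electronic energy, between the minima at the two ends of the path.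

The calculation also reports a reaction energy of -7.0 kcal/mol at B3LYP-D3(BJ)/def2-SVP in the gas phase, in electronic energy, between the minima at the two ends of the path.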